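On seeing the two structures, the forecaster thought of a three-atom unit adding across a carbon-carbon double bond in one step. The whole change is `[CH:9]#[N+:4][O-:2].CO[C:8]1=[CH:1]CCCC1=O>>CO[C@:8]12C(=O)CCC[C@H:1]1[CH:9]=[N:4][O:2]2`. To name the players, partner A is `[CH:9]#[N+:4][O-:2]`, which bears O2, N4 and C9, and partner B is `CO[C:8]1=[CH:1]CCCC1=O`, which bears C1 and C8. As drawn, C9-C1 forms and O2-C8 forms. The new ring of the product shares C1 and C8 with the carbon ring of partner B. C8 carries the methoxy group and is joined to the carbonyl carbon. C1 carries one hydrogen.

How long would the two new bonds be at the saddle point? The forecaster reasoned that additions of this kind are uneven, with the carbon-carbon bond running ahead of the carbon-oxygen bond. It reasoned that the methoxy group and the quaternary centre arising at C8 should sharpen that unevenness. The carbon-carbon contact was therefore expected to be the shorter of the two, and the carbon-oxygen contact was expected to stay clearly longer.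

How high would the barrier be? The forecaster argued that a small three-atom partner with a favourable orbital gap should meet a low barrier. It reasoned that the quaternary centre and the lost conjugation between enol ether and ketone should add to it. It assumed that counting from the bound pair would add the binding that must be overcome.

Where on the path would the saddle point lie? The forecaster expected a strong release of heat and two partial bonds that would both still be long, so it guessed an early transition state.

Now the geometry. The optimised saddle point has C9-C1 measuring 2.20 Å at the transition state. For this contact, the forecast of 2.20 Å for C9-C1 was exactly right, which counts as a hit. At the product end the same bond appears as C9-C1 measuring 1.51 Å at the product end of the path.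

The other contact comes next. The calculation finds O2-C8 measuring 2.66 Å at the transition state, and the path ends with O2-C8 measuring 1.45 Å at the product end of the path. The blind forecast of 2.50 Å for O2-C8 at the transition state was 0.16 Å too short.

What does it cost to get there? A word on conventions is needed here: barriers are counted from the complex of the two partners; unless something else is named they are given in enthalpy, in the gas phase, at ωB97M-V/def2-TZVP//B3LYP-D3(BJ)/def2-SVP. With the geometries fixed, several methods can be set side by side: keeping the structures of the saddle point and of the minima on both sides as B3LYP-D3(BJ)/def2-SVP gave them, the barrier in enthalpy above the complex of the two partners in the gas phase is 9.5 kcal/mol at B3LYP-D3(BJ)/def2-SVP, 7.8 kcal/mol at B3LYP-D3(BJ)/6-31G(d), 10.2 kcal/mol at B3LYP-D3(BJ)/def2-TZVP, 13.7 kcal/mol at M06-2X/6-311+G(d,p) and 13.7 kcal/mol at ωB97M-V/def2-TZVP. The reference value is a barrier in enthalpy above the complex of the two partners at ωB97M-V/def2-TZVP//B3LYP-D3(BJ)/def2-SVP in the gas phase that comes to 13.7 kcal/mol. On the height of the climb, the blind forecast of 12.0 kcal/mol for the barrier in enthalpy above the complex of the two partners at ωB97M-V/def2-TZVP//B3LYP-D3(BJ)/def2-SVP in the gas phase was 1.7 kcal/mol too low, which counts as a hit. Beyond the saddle point the system reaches a reaction energy of -45.2 kcal/mol in enthalpy between the minima at the two ends of the path at ωB97M-V/def2-TZVP//B3LYP-D3(BJ)/def2-SVP in the gas phase.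

How far have the bonds come at the saddle point? One definition opens this question: by bond order is meant the Wiberg bond order in the IAO basis, by charge the IAO charge, at B3LYP-D3(BJ)/def2-SVP. Bond by bond, C9-C1 has made 29% of its change in bond order at the transition state, and O2-C8 has made 11% of its change in bond order. Across the pair, the two forming bonds have made 20% of their change in bond order on average. As to the place of the saddle point on the path, the blind forecast that the transition state would be early holds: the transition state is early.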